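`CC(C)(C)[C:2]#[N+:5][CH2-:8].Br[C:1]#[CH:4]`

I start with what has to be made. C2-C1 forms. C8-C4 forms. Those are the two new bonds, and the drawing shows no bond that breaks. Here is the reaction as drawn: `CC(C)(C)[C:2]#[N+:5][CH2-:8].Br[C:1]#[CH:4]>>CC(C)(C)[C:2]1=[N:5][CH2:8][CH:4]=[C:1]1Br`. As drawn, from left to right, this step is a 1,3-dipolar cycloaddition of a nitrile ylide to an alkyne.

I read the atoms off one by one. In `[CH2-:8][N+:5]#[C:2]C(C)(C)C` a tert-butyl group stands on C2. C2 is joined to N5, and N5 is joined to C8. N5 carries the formal plus charge. C8 is a methylene end with the formal minus charge. So the chain C2, N5, C8 has two open ends, one at each carbon. In `[CH:4]#[C:1]Br` the bromine stands on C1 and the lone hydrogen stands on C4. C1-C4 is a triple bond here.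

Now the pairing. C2 must end up bonded to C1, the carbon with the bromine. C8 must end up bonded to C4, the carbon with the hydrogen. I check this against the product, `CC(C)(C)[C:2]1=[N:5][CH2:8][CH:4]=[C:1]1Br`. Its ring has five atoms. That ring runs through C2, N5, C8, C4 and C1. C1-C4 is drawn as a double bond there, and the bromine is still on C1. C2-N5 has also dropped from a triple to a double bond. The tert-butyl group is still on C2. C8 keeps its two hydrogens and C4 keeps its one. The formal charges are gone. No atom leaves: everything in both partners ends up in one molecule.

I fix my terms now. Energies are given in electronic energy at B3LYP-D3(BJ)/def2-SVP in the gas phase and a barrier is counted from the complex of the two partners, unless something else is named. By bond order is meant the Wiberg bond order in the IAO basis, by charge the IAO charge.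

I watch the pair C2 and C1 and the pair C8 and C4. In the calculation, once 1% of the stretch of the path in which the bonds change lies behind, the electronic energy at B3LYP-D3(BJ)/def2-SVP in the gas phase has come to 5.0 kcal/mol above the complex of the two partners; C2-C1 measures 2.74 Å (bond order 0.06), C8-C4 measures 2.92 Å (0.05).

Where on the path does the transition state lie? The transition state is reached at 25% of the stretch of the path in which the bonds change. Judged by how far the bond changes have come at the transition state, 17% on average (under 40% early, over 60% late), the transition state is early; the per cent of the stretch says where it lies on the way, which is another measure. How high does it stand? The calculation gives a barrier of 7.4 kcal/mol at B3LYP-D3(BJ)/def2-SVP in the gas phase, in electronic energy, above the complex of the two partners. Beside it stands a barrier of 9.3 kcal/mol at ωB97M-V/def2-TZVP//B3LYP-D3(BJ)/def2-SVP in the gas phase, in electronic energy, above the complex of the two partners.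

I go back to C2 and C1, and to C8 and C4. Once 50% of the stretch of the path in which the bonds change lies behind, the electronic energy at B3LYP-D3(BJ)/def2-SVP in the gas phase has come to 3.0 kcal/mol below the complex of the two partners; C2-C1 measures 2.19 Å (bond order 0.50), C8-C4 measures 2.27 Å (0.50). From the point at 50% of that stretch the energy has 91.5 kcal/mol yet to fall to the minimum at the product end of the path. The step as a whole comes out with a -94.5 kcal/mol reaction energy at B3LYP-D3(BJ)/def2-SVP in the gas phase, in electronic energy, between the minima at the two ends of the path.

Do C8-C4 and C2-C1 change together, or one after the other? Along the path C8-C4 and C2-C1 change together.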